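`C=[C:1]=[C:9]([OH:3])[CH2:7]O`

Let us draw the small ring on the board: C7, C9 and C1, three atoms, and every bond that is made or lost here runs along one of its edges. The starting molecule is `C=[C:1]=[C:9]([OH:3])[CH2:7]O`. C1 is the middle carbon of a cumulated pair of double bonds, C9 is the end carbon beside it, and C9 carries both the hydroxyl oxygen O3 and the hydroxymethyl carbon C7. The molecule we are heading for is `[H]/[O+:3]=[C-:9]\[C:1](=C)[CH2:7]O`. There C7 is attached to C1, and C9 is left with only O3 and C1 as heavy neighbours, drawn with a formal negative charge next to a formally positive O3.

So we can read the changes straight off the two drawings. C7-C1 forms. C7-C9 breaks. The hydroxymethyl group walks from one carbon to its neighbour, and while it does so it is tied to both, which closes the triangle. In the drawings C9-C1 drops to a single bond and C9-O3 rises to a double bond.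

What do we want to know? How high is the climb for such a shift? Where on the way does the saddle point lie? And where do the two edges at C7 stand at points on either side of the top?

We need two conventions. For the energies, barriers are counted from the minimum at the reactant end of the path; unless something else is named they are given in electronic energy, in the gas phase, at B3LYP-D3(BJ)/def2-SVP. For the bonds, the bond orders are of Wiberg's kind, in the IAO basis.

Now we walk along the path from the reactant end, and we keep our eyes on C7 and its two partners. On the way up, at 24% of the stretch of the path in which the bonds change the electronic energy at B3LYP-D3(BJ)/def2-SVP in the gas phase is 52.5 kcal/mol above the minimum at the reactant end of the path, with C7-C1 at 2.08 Å (bond order 0.16), C7-C9 at 1.69 Å (0.77).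

Next we ask for the top itself. Where is it? In the calculation the transition state lies at 47% of the stretch of the path in which the bonds change. What do the two edges at C7 look like there? We find that at 47% of the stretch of the path in which the bonds change the electronic energy at B3LYP-D3(BJ)/def2-SVP in the gas phase is 65.3 kcal/mol above the minimum at the reactant end of the path, with C7-C1 at 1.91 Å (bond order 0.45), C7-C9 at 1.87 Å (0.46).

Does anything interrupt the walk, a resting place between the two attachments of C7? The computed profile says that the path has a single stage.

We go over the top and look at the same two distances again on the product side, where at 75% of the stretch of the path in which the bonds change the electronic energy at B3LYP-D3(BJ)/def2-SVP in the gas phase is 52.7 kcal/mol above the minimum at the reactant end of the path, with C7-C1 at 1.66 Å (bond order 0.79), C7-C9 at 2.08 Å (0.17).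

That leaves the height of the climb. The path's own top corresponds to a barrier of 65.3 kcal/mol in electronic energy above the minimum at the reactant end of the path at B3LYP-D3(BJ)/def2-SVP in the gas phase. A single-point energy on the same geometries yields a barrier of 64.2 kcal/mol in electronic energy above the minimum at the reactant end of the path at ωB97M-V/def2-TZVP//B3LYP-D3(BJ)/def2-SVP in the gas phase.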